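How high is the barrier of the step `C[C:6]([O:8][C@H:3](c1ccc(F)cc1)[CH:5]=[CH2:2])=[CH2:7]>>C[C:6](=[O:8])[CH2:7][CH2:2]/[CH:5]=[CH:3]/c1ccc(F)cc1`, and how far does that number differ from level to level?

On the left, C3 carries a hydrogen, the fluorophenyl group, the ether oxygen O8 and a vinyl group made of C5 and its methylene end C2. O8 links C3 to C6, and C6 carries a methyl group and a double bond to the methylene end C7. Read along the chain, C7, C6, O8, C3, C5 and C2 make six atoms with a double bond at each end, and nothing joins C7 to C2. The carbon-fluorine bond and the methyl group stand outside these six atoms.

On the right, the chain has been rewired. C7-C2 forms and O8-C3 breaks. C6-O8 rises to a double bond, which makes C6 a ketone carbon, and C3-C5 rises to a double bond, drawn trans. C7-C6 drops to a single bond, and so does C5-C2. The stereocentre drawn at C3 is gone from the product, where C3 is an alkene carbon bearing the fluorophenyl group.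

The step drawn here, read from left to right, is a Claisen-type [3,3]-sigmatropic rearrangement of an allyl vinyl or allyl aryl ether, sulfide or amine.

The saddle point and the minima on both sides were optimised at B3LYP-D3(BJ)/def2-SVP. At that saddle point the reacting atoms form a ring of six atoms, in the chair shape. Every other level is a single point on those geometries. What does each of them do to the barrier, and what number does each one leave?

What follows is electronic energy at B3LYP-D3(BJ)/def2-SVP in the gas phase, with each barrier counted from the reactant at its lowest located minimum, wherever nothing else is named. Three single points remain, taken one functional after the other. For the first of them, in electronic energy in the gas phase, the change from B3LYP-D3(BJ)/def2-SVP to B3LYP-D3(BJ)/def2-TZVP//B3LYP-D3(BJ)/def2-SVP lowers the barrier, counted from the reactant at its lowest located minimum, by 2.2 kcal/mol. Next, with the second functional, in electronic energy in the gas phase, the change from B3LYP-D3(BJ)/def2-SVP to M06-2X/6-311+G(d,p)//B3LYP-D3(BJ)/def2-SVP raises the barrier, counted from the reactant at its lowest located minimum, by 6.3 kcal/mol. For the last, in electronic energy in the gas phase, the change from B3LYP-D3(BJ)/def2-SVP to M06-2X/6-31G(d)//B3LYP-D3(BJ)/def2-SVP raises the barrier, counted from the reactant at its lowest located minimum, by 7.0 kcal/mol.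

Where do the barriers themselves stand, level by level? With the saddle point and the minima on both sides kept as optimised at B3LYP-D3(BJ)/def2-SVP, the barrier in electronic energy above the reactant at its lowest located minimum in the gas phase comes to 23.8 kcal/mol at B3LYP-D3(BJ)/def2-SVP, 21.6 kcal/mol at B3LYP-D3(BJ)/def2-TZVP, 30.1 kcal/mol at M06-2X/6-311+G(d,p) and 30.8 kcal/mol at M06-2X/6-31G(d).

How much energy separates the two ends of the step, with C7-C2 made and O8-C3 gone? Going from the ether to the ketone, the calculation arrives at a reaction energy of -23.2 kcal/mol at B3LYP-D3(BJ)/def2-SVP in the gas phase, in electronic energy, between the reactant and the product, each at its lowest located minimum. The first single point on those minima returns a reaction energy of -23.0 kcal/mol at B3LYP-D3(BJ)/def2-TZVP//B3LYP-D3(BJ)/def2-SVP in the gas phase, in electronic energy, between the reactant and the product, each at its lowest located minimum. With the second functional, the next single point returns a reaction energy of -21.3 kcal/mol at M06-2X/6-311+G(d,p)//B3LYP-D3(BJ)/def2-SVP in the gas phase, in electronic energy, between the reactant and the product, each at its lowest located minimum. The last single point comes to a reaction energy of -21.9 kcal/mol at M06-2X/6-31G(d)//B3LYP-D3(BJ)/def2-SVP in the gas phase, in electronic energy, between the reactant and the product, each at its lowest located minimum.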